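The ring of `N#C[C:6]1=[C:4](c2cccc(Cl)c2)[O:8][C:10](=[O:5])[C:9]1=[O:3]` holds five atoms: C6, C4, O8, C10 and C9. C6 bears a cyano group, C9 and C10 each bear a carbonyl oxygen, O3 and O5, and C4 bears a 3-chlorophenyl group. The second member, `CCC[C:4]1=[C:6](C#N)[C:9](=[O:3])[C:10](=[O:5])[O:8]1`, has the same ring with a propyl group on C4. The step as drawn is `N#C[C:6]1=[C:4](c2cccc(Cl)c2)[O:8][C:10](=[O:5])[C:9]1=[O:3]>>N#C[C:6]([C:4](c1cccc(Cl)c1)=[O:8])=[C:9]=[O:3].[C-:10]#[O+:5]`. O8-C10 and C10-C9 break. C10 departs with O5 as carbon monoxide, `[C-:10]#[O+:5]`. The open product is the ketene `N#C[C:6](=[C:9]=[O:3])[C:4](=[O:8])c1cccc(Cl)c1`. On the way to it, C9-C6 rises to a double bond, C6-C4 drops to a single bond, O8-C4 rises to a double bond and C10-O5 rises to a triple bond. The varied group stands next to a breaking bond: C4 is joined to O8, one end of O8-C10.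

From these structures one would expect O8 to take on carbonyl character at the transition state, with C4 becoming a ketone carbon. An aryl ring on that carbon should delocalize into the developing carbonyl and into the forming acyl ketene. The forecaster reasoned that a propyl chain could offer no such stabilization. The meta chlorine was thought to weaken the aryl donation slightly. The forecaster judged that the net aryl effect would still favour the transition state over the reactant. The forecaster concluded that the 3-chlorophenyl member would lose carbon monoxide over the lower barrier. It also guessed a figure for the gap between the two members.

Energies are given in electronic energy at ωB97M-V/def2-TZVP//B3LYP-D3(BJ)/def2-SVP in the gas phase and a barrier is counted from the reactant at its lowest located minimum, unless something else is named. The blind forecast that the 3-chlorophenyl member would have the lower barrier does not hold: the barrier in electronic energy above the reactant at its lowest located minimum at ωB97M-V/def2-TZVP//B3LYP-D3(BJ)/def2-SVP in the gas phase for the 3-chlorophenyl member, 28.8 kcal/mol, is higher than that for the propyl member, 27.0 kcal/mol. On the size of the effect, the blind forecast of 1.5 kcal/mol for the gap by which the 3-chlorophenyl member would lie below the other, both barriers taken in electronic energy above the reactant at its lowest located minimum at ωB97M-V/def2-TZVP//B3LYP-D3(BJ)/def2-SVP in the gas phase, came out 3.3 kcal/mol too large. Stated from one member to the other, the barrier in electronic energy above the reactant at its lowest located minimum at ωB97M-V/def2-TZVP//B3LYP-D3(BJ)/def2-SVP in the gas phase of the 3-chlorophenyl member lies 1.8 kcal/mol above that of the propyl member.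

The next question concerns the transition state of each member. The bond beside the varied group is O8-C10, and C10-C9 then stands on the other side of C10. Charges are IAO charges and bond orders are Wiberg bond orders in the IAO basis, at B3LYP-D3(BJ)/def2-SVP. The two members are about the same in the mean share of their change in bond order that the two breaking bonds have made, the charge on O8, the charge on C10, the charge on C9 and the synchronicity, all at the transition state. The transition state is late in both members. The step ends at the separate ketene and carbon monoxide, and there the reaction energy in electronic energy between the separate, relaxed molecules of the two sides at ωB97M-V/def2-TZVP//B3LYP-D3(BJ)/def2-SVP in the gas phase for the propyl member, 15.4 kcal/mol, is lower than that for the 3-chlorophenyl member, 16.7 kcal/mol. The barriers can also be set side by side at the geometry's own level: the barrier in electronic energy above the reactant at its lowest located minimum at B3LYP-D3(BJ)/def2-SVP in the gas phase for the 3-chlorophenyl member, 32.1 kcal/mol, is higher than that for the propyl member, 28.5 kcal/mol.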